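A: Start with the ring as drawn, `O=[S@:9]1[CH2:5][C:6](Oc2ccccc2)=[CH:1][CH2:7][O:3]1`. C6 carries the phenoxy group and is doubly bonded to C1. C5, a methylene, stands between C6 and S9. C7, the other methylene, stands between C1 and O3. S9 bears another oxygen outside the ring, doubly bonded.

B: Six ring atoms, then: S9, C5, C6, C1, C7 and O3. The phenoxy group sits on a ring carbon, and its benzene ring stays outside the ring. What comes off?

A: Sulfur dioxide, `O=S=O`, and what stays behind is the diene `C=CC(=C)Oc1ccccc1`. The whole step reads `O=[S@:9]1[CH2:5][C:6](Oc2ccccc2)=[CH:1][CH2:7][O:3]1>>O=[S:9]=[O:3].c1ccc(O[C:6](=[CH2:5])[CH:1]=[CH2:7])cc1`.

B: Which bonds change?

A: Two bonds break: C5-S9 breaks and C7-O3 breaks. One joins carbon to sulfur, the other carbon to oxygen. C5-C6 rises to a double bond, and so does C1-C7. O3-S9 rises to a double bond as well, and C6-C1 drops to a single bond. The four carbons C5, C6, C1 and C7 become the chain of the diene, with the phenoxy group still on C6.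

B: Where is the fork, then? I see one list of bonds.

A: The list is common to both paths, and the products are common too. The paths go by name: endo starts from `O=[S@]1CC(Oc2ccccc2)=CCO1` and exo from `O=[S@@]1CC(Oc2ccccc2)=CCO1`, drawn with opposite marks at sulfur. These are mirror images, and the hand drawn is arbitrary: either enantiomer can take either path. On both, the reacting atoms form a ring of six atoms at the transition state.

B: That leaves three questions. How long are the two breaking bonds on each path, how high is each barrier, and which path has the lower one?

A: Take the endo path first. Its two breaking bonds stand at 2.16 Å for C5-S9 and 1.97 Å for C7-O3 at the endo transition state.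

B: And the exo path?

A: Its optimised saddle point has 2.22 Å for C5-S9 and 1.98 Å for C7-O3 at the exo transition state.

B: Now the barriers.

A: For all the energies here, the level is ωB97M-V/def2-TZVP//B3LYP-D3(BJ)/def2-SVP in the gas phase and the energies are given in electronic energy, unless something else is named; a barrier is counted from the reactant at its lowest located minimum. In the calculation, going from the exo path to the endo path lowers the barrier in electronic energy above the reactant at its lowest located minimum at ωB97M-V/def2-TZVP//B3LYP-D3(BJ)/def2-SVP in the gas phase by 3.2 kcal/mol, from 24.2 kcal/mol to 21.0 kcal/mol.

B: What is the verdict on the two paths?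

A: The endo path is favoured over the exo path, of the paths computed.

B: And the energy of the products against the reactant?

A: Computed for the whole step, the reaction energy in electronic energy between the separate, relaxed molecules of the two sides at ωB97M-V/def2-TZVP//B3LYP-D3(BJ)/def2-SVP in the gas phase on the exo path, 9.4 kcal/mol, and that on the endo path, 9.5 kcal/mol, are about the same. The small gap between them can only come from the conformers computed.

B: Where do the two transition states differ? Let us take one quantity at a time, bond orders included.

A: For that comparison, by bond order is meant the Wiberg bond order in the IAO basis, at B3LYP-D3(BJ)/def2-SVP. Among the distances, C5-S9 at the endo transition state, 2.16 Å, is shorter than that bond at the exo transition state, 2.22 Å.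

B: And the other breaking bond, and the progress of the two?

A: Here the two paths are about the same in the C7-O3 distance, the mean share of their change in bond order that the two breaking bonds have made and the synchronicity, all at the transition state.

B: Where on the path do the saddle points stand?

A: As computed, the transition state is central in both paths.

B: One last look: what do the barriers come to with the method that gave the geometries?

A: In that calculation, the barrier in electronic energy above the reactant at its lowest located minimum at B3LYP-D3(BJ)/def2-SVP in the gas phase on the exo path, 20.2 kcal/mol, is higher than that on the endo path, 17.7 kcal/mol.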